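What happens to the atoms in this step, bond by bond? Start with what sits on the reacting atoms as drawn: `C[c:4]1[n:2][n:7](-c2cccc(C(=O)C(F)(F)F)c2)[c:1](=O)[o:8]1>>C[C:4]#[N+:2][N-:7]c1cccc(C(=O)C(F)(F)F)c1.O=[C:1]=[O:8]`. The step drawn here, read from left to right, is a loss of carbon dioxide from a 1,3,4-oxadiazol-2(3H)-one to a nitrile imine.

The left side is a single molecule built on a five-membered ring. Its ring atoms run C4, N2, N7, C1, O8 and back to C4. C4 carries a methyl group, and N2 bears no substituent. N7 carries a phenyl ring, and that phenyl ring bears a trifluoroacetyl group meta to N7: a ketone carbonyl whose carbon is joined to a trifluoromethyl group. C1 is a carbonyl carbon, with its oxygen outside the ring, and it stands between N7 and O8.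

The right side holds two molecules. One is the open-chain nitrile imine, which runs from the methyl group through C4 and N2 to N7 and on to the substituted phenyl ring. In it, C4-N2 is drawn as a triple bond, N2 has a formal positive charge and N7 a formal negative charge. The other is carbon dioxide, in which C1 is double-bonded to O8 and to the former carbonyl oxygen.

Two bonds of the ring break: C4-O8 and N7-C1. Those two cuts divide the ring atoms into a fragment of two, C1 and O8, and a fragment of three, C4, N2 and N7. No two atoms are newly joined on the product side, and C1-O8 rises to a double bond.

Reaction energies are differences between the separate, relaxed molecules of the two sides; both levels are run on one set of geometries, from B3LYP-D3(BJ)/def2-SVP; the energies are electronic, in the gas phase. The reaction energy of this step is 43.2 kcal/mol at B3LYP-D3(BJ)/def2-SVP, 35.9 kcal/mol at B3LYP-D3(BJ)/def2-TZVP: a shift of -7.3 kcal/mol. Within the class, over 111 counted steps, the shift has its median at -7.5 kcal/mol; -7.9 kcal/mol to -6.9 kcal/mol holds eight of ten; among those counted, this step lies inside that span. Given a further step of the class, its reaction energy at B3LYP-D3(BJ)/def2-SVP less 7.5 kcal/mol stands for the one at B3LYP-D3(BJ)/def2-TZVP, usually to within 0.6 kcal/mol, as far as that span reaches from the median; that margin is on the change of level alone. Worked on this step, 43.2 kcal/mol less 7.5 kcal/mol makes 35.7 kcal/mol; the value computed at B3LYP-D3(BJ)/def2-TZVP is 35.9 kcal/mol, 0.2 kcal/mol away, inside the margin.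

How often such an estimate holds was counted on some computed cases of the class; for further cases it may hold less often.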